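The step as drawn is `C=C[C:6](N)=[O:1].C[CH2:2][CH2:7][NH2:3]>>[NH:3]=[CH2:7].C=C[C:6](N)([OH:1])[CH2:2]C`, and the groups at its reacting atoms can be read from it: the carbonyl carbon C6 of acrylamide bears an amino group and a vinyl group, while in propylamine the methylene carbon C2 bears the methyl group, its neighbour C7 bears two hydrogens, and the amine nitrogen N3 holds H3 and one further hydrogen. The steps of one class all share one pattern of changing bonds between the same elements; in this step a carbon-carbon bond forms, a hydrogen-oxygen bond forms, a carbon-carbon bond breaks, a hydrogen-nitrogen bond breaks, a carbon-nitrogen single bond becomes a double bond and a carbon-oxygen double bond becomes a single bond; the members are steps that start from two molecules, taken from a public data set and computed anew. For the class it counts which bonds change and which of them share an atom, nothing else in the molecules; no member has more than 10 non-hydrogen atoms.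

Which atoms exchange partners? C7-C2 breaks and the new bond C2-C6 forms. In the same step N3-H3 breaks and the new bond H3-O1 forms, with H3 passing from nitrogen to oxygen. C7-N3 rises to a double bond and C6-O1 drops to a single bond.

What joins these changes? At the saddle point the reacting atoms form a ring of six atoms: C2, C6, O1, H3, N3 and C7.

What is new in the products? C6 now bears a hydroxyl group, made of O1 and the former H3, and an ethyl group, built on C2, beside its amino and vinyl groups; C7 and N3 leave as methanimine, the imine carbon with two hydrogens and the imine nitrogen with one.

Both barriers are electronic energies in the gas phase, counted from the separated molecules, on geometries from B3LYP-D3(BJ)/def2-SVP. The barrier of this step: 87.1 kcal/mol at M06-2X/def2-TZVP; 89.6 kcal/mol at ωB97M-V/def2-TZVP; the move, +2.5 kcal/mol. The class's own record, 98 steps computed alike: a median move of +1.6 kcal/mol, eight of ten from +0.6 kcal/mol to +2.7 kcal/mol: this step lies inside that span. A next step of this class computed alike: its barrier at M06-2X/def2-TZVP plus the class's median, give or take 1.1 kcal/mol, is what to expect at ωB97M-V/def2-TZVP: it held in eight of ten or more of these steps. If nothing is added, this step's barrier at M06-2X/def2-TZVP is 2.5 kcal/mol off the one at ωB97M-V/def2-TZVP; with the median added the sum reads 88.7 kcal/mol and misses by 0.9 kcal/mol: within the allowance. This step belongs to the 98 steps counted.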